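Bonds to make and break in `COC(=O)[N-:3][N+:9](C)=[CH2:4].NC(=O)[CH:8]=[CH2:6]>>COC(=O)[N:3]1[N:9](C)[CH2:4][C@@H:8](C(N)=O)[CH2:6]1`: C4-C8 forms, N3-C6 forms, C4-N9 drops to a single bond and C8-C6 drops to a single bond. No sigma bond is lost anywhere, so the count is two new bonds against two pi bonds given up.

Start with the left partner, `[CH2:4]=[N+:9](C)[N-:3]C(=O)OC`. C4 is a bare methylene end, double-bonded to N9. N9 carries a methyl group and the formal plus charge, and N3, bonded to N9, carries the formal minus charge and the methoxycarbonyl group. So the reacting part is a three-atom chain, C4, N9, N3, with a new bond to make at each end.

The right partner, `[CH2:6]=[CH:8]C(N)=O`, is acrylamide: C6 is the methylene end of the double bond and C8 is the inner carbon, which holds the primary amide group. Pairing the ends: C4 goes to C8 and N3 goes to C6. The alkene's methylene carbon therefore ends up on nitrogen, and the amide-bearing carbon ends up on the old methylene carbon of the chain.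

Arrow bookkeeping: the lone pair on N3 goes to C6, the alkene's pi pair ends up between C8 and C4, and the pi pair between C4 and N9 lands on N9 as a lone pair. That cancels both formal charges.

The product is `COC(=O)[N:3]1[CH2:6][C@H:8](C(N)=O)[CH2:4][N:9]1C`, a saturated ring of five atoms, in ring sequence N3, N9, C4, C8, C6. N9 keeps its methyl group, N3 keeps the methoxycarbonyl group, and the bond between these two nitrogens stays in place. C8 is now a stereocentre bearing the amide group, drawn as one enantiomer. C4-C8 and N3-C6 form in the same step, and the transition state for it is exo, with the acrylamide carbonyl group s-trans to the C8-C6 double bond.

Each number in a solvent rests on single points at the gas-phase geometries, in electronic energy at B3LYP-D3(BJ)/def2-SVP, and is set against the gas phase; the barrier is counted from the complex of the two partners; up to 0.5 kcal/mol counts as about the same.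

For this exo saddle point the calculation gives a barrier of 5.9 kcal/mol in the gas phase.

In acetonitrile the conductor-like model raises the barrier by 1.3 kcal/mol and SMD raises it by 1.1 kcal/mol.

In toluene the conductor-like model raises the barrier by 0.7 kcal/mol and SMD raises it by 0.2 kcal/mol: the second counts as about the same as in the gas phase.

In the conductor-like model the barrier comes out 0.6 kcal/mol higher in acetonitrile than in toluene.

By charge is meant the IAO charge.

The labelled atoms are C4, N9 and N3 of the three-atom chain and C8 and C6 of the alkene: at them C4-C8 and N3-C6 form, C4-N9 drops to a single bond and C8-C6 drops to a single bond.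

At the transition state the labelled atoms bear 0.17 e less charge, signs aside, than at the reactant end of the path.

Take 100 steps computed alike whose labelled atoms bear over 0.10 e less charge, signs aside, at the transition state: acetonitrile in the conductor-like model lowers the barrier in 31 of them, leaves it about the same in 37 and raises it in 32; this step is among the 32 with the higher barrier; in SMD acetonitrile raises this step's barrier.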